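`C[N+:4](=[CH2:1])[CH2-:6].c1ccc([C:3]#[CH:7])nc1>>C[N:4]1[CH2:1][CH:7]=[C:3](c2ccccn2)[CH2:6]1`

`C[N+:4](=[CH2:1])[CH2-:6].Fc1ccc([C:3]#[CH:7])cc1>>C[N:4]1[CH2:1][CH:7]=[C:3](c2ccc(F)cc2)[CH2:6]1`

The two reactions shown share their class: either one, taken from left to right as drawn, is a 1,3-dipolar cycloaddition of an azomethine ylide to an alkyne.

The single change between the two structures is the group on C3: a 2-pyridyl group in the 2-pyridyl member, a 4-fluorophenyl group in the 4-fluorophenyl member. On the left-hand side of each reaction stand two molecules. One is the ylide, in which C1 is double-bonded to N4, N4 bears the positive charge and a methyl group, and C6 bears the negative charge. The other is the alkyne, with a triple bond between C3 and C7 and a hydrogen on C7. On the right-hand side stands one molecule, a five-membered ring of N4, C1, C7, C3 and C6 with no formal charges. That ring has two new bonds, C1-C7 and C6-C3. No bond is lost outright. C1-N4 drops to a single bond, and C7-C3 goes from triple to double. The changed group sits directly on C3, an atom whose bonds change: on an alkyne carbon on the left-hand side, on a ring carbon of the double bond on the right-hand side. In the 2-pyridyl group the nitrogen stands next to the carbon bound to C3; in the 4-fluorophenyl group the fluorine stands on the ring carbon opposite that one.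

The four reaction energies are electronic energies, computed at B3LYP-D3(BJ)/def2-SVP; one definition serves both members: right-hand side less left-hand side, taken between the separate, relaxed molecules of the two sides; in the solvent model no structure is relaxed again: reactants and products stand as optimised in the gas phase; lower means more negative or less positive, and a lower member is named only where the two differ by more than 1.0 kcal/mol.

For the reaction energy in the gas phase the calculation returns -89.9 kcal/mol for the 2-pyridyl member and -86.1 kcal/mol for the 4-fluorophenyl member: the 2-pyridyl member is lower in reaction energy by 3.8 kcal/mol.

The 2-pyridyl member's reaction energy in a conductor-like polarizable continuum model of toluene amounts to -87.7 kcal/mol, the 4-fluorophenyl member's to -84.4 kcal/mol: the 2-pyridyl member is lower in reaction energy by 3.3 kcal/mol.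

The difference, the 4-fluorophenyl member's reaction energy less the 2-pyridyl member's, is what a formal exchange would cost or give: the 4-fluorophenyl member's reaction forwards together with the 2-pyridyl member's backwards.

The shifts from the gas phase to the conductor-like model of toluene are +2.2 kcal/mol (the 2-pyridyl member) and +1.7 kcal/mol (the 4-fluorophenyl member): the difference goes from +3.8 kcal/mol to +3.3 kcal/mol, a change of 0.5 kcal/mol.

For this class the count runs over 545 pairs, which draw on 374 reactions: a pair's difference changes by a median of 0.4 kcal/mol, against 2.3 kcal/mol for a reaction energy alone, both as sizes; in eight pairs out of ten the change is 0.8 kcal/mol or less; a lower member is named in the gas phase in 468 pairs; in the conductor-like model of toluene that member stays lower in 462, gives way in none, and the call is too close in 6; this pair was itself counted.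

For a pair of the class that was not counted, take the difference as it stands in the gas phase and use that value in the conductor-like model of toluene: eight pairs out of ten stay within 0.8 kcal/mol; of the 468 ranked pairs the ranking survives in 462; single reaction energies are shifted at least twice as much, 2.3 kcal/mol against 0.4 kcal/mol in the median; what is measured is the change of medium, not the error of the continuum model.

Carried over unchanged, this pair's difference would be off by 0.5 kcal/mol, within the 0.8 kcal/mol allowed; in the gas phase as in the conductor-like model of toluene, the lower reaction energy belongs to the 2-pyridyl member.

How often such an estimate holds was counted on some computed cases of the class; for further cases it may hold less often.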